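`CC/[C:8](=[CH:9]/C)[O:4][B:5](C)C.[CH2:3]=[O:6]`

The ring of six atoms in which the bonds change, C9, C8, O4, B5, O6 and C3, is assembled from two molecules: `CC/[C:8](=[CH:9]/C)[O:4][B:5](C)C.[CH2:3]=[O:6]>>CC[C:8]([C@@H:9](C)[CH2:3][O:6][B:5](C)C)=[O:4]`. The step drawn here, read from left to right, is an aldol addition of a boron enolate to an aldehyde over a ring of six in which boron passes from the enolate's oxygen to the aldehyde's. On the left stands the boron enolate `C/[CH:9]=[C:8](/CC)[O:4][B:5](C)C`, in which O4 links B5 to C8, one end of the carbon-carbon double bond between C8 and C9. Beside it stands formaldehyde, `[CH2:3]=[O:6]`, the aldehyde of this step, with a double bond between C3 and O6. On the right stands a single molecule, `CC[C:8](=[O:4])[C@@H:9](C)[CH2:3][O:6][B:5](C)C`, a ketone with C8 as its carbonyl carbon and O4 as its carbonyl oxygen, and with boron now bound to O6 at the end of the chain. Two bonds are new on the product side: C9-C3 forms between the two carbon skeletons, and B5-O6 forms between boron and the aldehyde's oxygen. One bond is gone: O4-B5 breaks. Three further ring bonds change their drawn order: C8-O4 rises to a double bond, C9-C8 drops to a single bond, and O6-C3 drops to a single bond. At the reacting atoms, C8 carries an ethyl group, C9 a methyl group and a hydrogen, C3 two hydrogens, and B5 two methyl groups. In the product, C9 is drawn as a stereocentre. A single level serves throughout, B3LYP-D3(BJ)/def2-SVP in the gas phase, for geometries and harmonic frequencies too; in this class two molecules become one; the two reaction energies told here are taken between the separate, relaxed molecules of the two sides, as the product side's energy less the reactant side's. In electronic energy the reaction energy is -35.3 kcal/mol, with zero-point energy -30.8 kcal/mol: this step's correction comes to +4.5 kcal/mol. The correction is a change in zero-point energy, the energy that every vibration keeps even at absolute zero: two molecules end as one, so free motion has turned into further vibrations, and the product side holds more zero-point energy. Across all classes, over 22,029 computed steps in which two molecules become one (none larger than 28 non-hydrogen atoms), the corrections have their median at +4.5 kcal/mol; +3.4 kcal/mol to +5.6 kcal/mol holds four in five; a step of an unknown class can go by this: add 4.5 kcal/mol to its electronic reaction energy, give or take 1.1 kcal/mol. That margin comes from the classes counted, most of them cycloadditions, and holds less often outside them. Counting this class alone, 54 steps give a median correction of +4.2 kcal/mol, four in five between +3.5 kcal/mol and +4.8 kcal/mol; this step lies inside that range. With the class known, add 4.2 kcal/mol to a further step's electronic reaction energy to get the one with zero-point energy, with a margin of 0.7 kcal/mol, as far as that range reaches from the median; what the margin covers is the correction's spread, not the error of a reaction energy. For this step the coarser estimate, -30.8 kcal/mol, meets the computed value to the tenth. The class's rule, worked likewise: -35.3 kcal/mol plus 4.2 kcal/mol gives -31.1 kcal/mol, 0.3 kcal/mol from the computed -30.8 kcal/mol, inside the class's margin of 0.7 kcal/mol; the nearer estimate is the coarser one.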